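`Br/[CH:4]=[CH:6]/[CH:3]=[CH2:1].O=C1C[C:5](=[CH2:9])C(=O)O1`

Start with the drawing. In the open four-carbon chain, bromine sits on C4, one end of the C4-C6 double bond, and C1 at the far end is a bare methylene carbon. In the second molecule, C5 carries the methylene carbon C9 through a double bond. C5 belongs to a five-membered ring, with one ring carbonyl directly beside it and a ring methylene group between it and the other carbonyl. The step as drawn is `Br/[CH:4]=[CH:6]/[CH:3]=[CH2:1].O=C1C[C:5](=[CH2:9])C(=O)O1>>O=C1C[C@@:5]2(C(=O)O1)[C@@H:4](Br)[CH:6]=[CH:3][CH2:1][CH2:9]2`.

As drawn, from left to right, this step is a Diels-Alder reaction.

Two new bonds form, C1-C9 and C4-C5. C3-C6 rises to a double bond, while C1-C3, C6-C4 and C9-C5 each drop to a single bond. The path runs through an exo transition state, in which the reacting atoms form a ring of six atoms.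

How high is the barrier on this path? And what does that word mean, when one saddle point can be quoted in several kinds of energy and from more than one starting point?

For what comes next, the level is ωB97M-V/def2-TZVP//B3LYP-D3(BJ)/def2-SVP in the gas phase and the energies are given in electronic energy, unless something else is named; a barrier is counted from the separated molecules. On that footing, the saddle point stands at a barrier of 15.8 kcal/mol in electronic energy above the separated molecules at ωB97M-V/def2-TZVP//B3LYP-D3(BJ)/def2-SVP in the gas phase. With zero-point energy included, the calculation has a barrier of 17.6 kcal/mol in electronic energy with zero-point energy above the separated molecules at ωB97M-V/def2-TZVP//B3LYP-D3(BJ)/def2-SVP in the gas phase. Enthalpy is the next kind, and here the same saddle point has a barrier of 16.8 kcal/mol in enthalpy above the separated molecules at ωB97M-V/def2-TZVP//B3LYP-D3(BJ)/def2-SVP in the gas phase.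

The activation quantity that ties a barrier to a reaction rate is the gap between the saddle point and the starting molecules, with heat and entropy terms both counted at a set temperature. Taken with harmonic vibrations, it comes to a barrier of 31.2 kcal/mol in free energy (harmonic, 1 atm) above the separated molecules at ωB97M-V/def2-TZVP//B3LYP-D3(BJ)/def2-SVP in the gas phase. With the low modes treated after Grimme, the saddle point stands at a barrier of 31.9 kcal/mol in free energy (low modes after Grimme, 1 atm) above the separated molecules at ωB97M-V/def2-TZVP//B3LYP-D3(BJ)/def2-SVP in the gas phase. A change of standard state in that treatment gives a barrier of 30.0 kcal/mol in free energy (low modes after Grimme, 1 M) above the separated molecules at ωB97M-V/def2-TZVP//B3LYP-D3(BJ)/def2-SVP in the gas phase. The harmonic treatment at that same standard state comes to a barrier of 29.3 kcal/mol in free energy (harmonic, 1 M) above the separated molecules at ωB97M-V/def2-TZVP//B3LYP-D3(BJ)/def2-SVP in the gas phase.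

From where does the count start? The two partners also form a complex at the reactant end of the path, and from it the calculation has a barrier of 20.2 kcal/mol in electronic energy above the complex of the two partners at ωB97M-V/def2-TZVP//B3LYP-D3(BJ)/def2-SVP in the gas phase. In free energy, the same complex gives a barrier of 23.0 kcal/mol in free energy (low modes after Grimme, 1 M) above the complex of the two partners at ωB97M-V/def2-TZVP//B3LYP-D3(BJ)/def2-SVP in the gas phase.

How far apart do the two zeros lie? Counted from the complex of the two partners the barrier in electronic energy at B3LYP-D3(BJ)/def2-SVP in the gas phase is 6.2 kcal/mol higher than counted from the separated molecules. The depth of the complex is no sharp number here: in a double-zeta basis close partners borrow each other's basis functions, and that lowers both the complex and the transition state by a few kcal/mol against the separated molecules.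

Where does the step lead? The step shows a reaction energy in electronic energy between the minima at the two ends of the path at ωB97M-V/def2-TZVP//B3LYP-D3(BJ)/def2-SVP in the gas phase that comes to -44.4 kcal/mol. The calculation also returns a reaction energy in electronic energy between the minima at the two ends of the path at B3LYP-D3(BJ)/def2-SVP in the gas phase that comes to -41.2 kcal/mol.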